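Look at the two molecules before you think about any energy. The first is `CC(=O)[N-:7][N+:2](C)=[CH2:3]`. Its methylene end C3 is doubly bonded to N2, which carries a methyl group and a formal positive charge. N2 is bonded to N7, which carries the formal negative charge and an acetyl group. The second molecule is `CO/[CH:4]=[CH:1]/C`. Here C4 bears a methoxy group, C1 bears a methyl group, and a double bond joins the two carbons.

What has to happen to reach `CO[C@H:4]1[N:7](C(C)=O)[N:2](C)[CH2:3][C@@H:1]1C`? Two bonds form. C3-C1 forms, a new carbon-carbon bond at the methylene end. N7-C4 forms, which links the acylated nitrogen to the carbon that holds the methoxy group. In the drawing, C3-N2 drops to a single bond, and C1-C4 drops to a single bond as well. The product is a five-membered ring made of three carbons and two nitrogens, and both formal charges are gone. The transition state located for this step has the endo shape. Endo and exo go by the alkene's methyl group here, and not by its ether group.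

How were the structures found? The saddle point and the minima on both sides were optimised at B3LYP-D3(BJ)/def2-SVP in the gas phase, and each of the other levels is a single point on those structures. That leaves you with two questions. How high is the barrier at each of these levels? And by how much does each one differ from the value at the level of the geometries? One convention before any energy: unless something else is named, an energy here is an electronic energy at B3LYP-D3(BJ)/def2-SVP in the gas phase, and a barrier is counted from the separated molecules.

Start with the barriers. With every level side by side, the barrier in electronic energy above the separated molecules in the gas phase, always with the saddle point and the minima on both sides as optimised at B3LYP-D3(BJ)/def2-SVP, comes to 7.1 kcal/mol at B3LYP-D3(BJ)/def2-SVP, 17.0 kcal/mol at B3LYP/def2-SVP, 14.1 kcal/mol at M06-2X/def2-TZVP, 6.6 kcal/mol at PBE0-D3(BJ)/def2-SVP, 10.4 kcal/mol at PBE0-D3(BJ)/def2-TZVP and 13.8 kcal/mol at ωB97X-D/def2-TZVP.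

Now the reaction energies, again beginning with the geometry's own level. For ring closure the calculation finds a -49.4 kcal/mol reaction energy in electronic energy between the separate, relaxed molecules of the two sides at B3LYP-D3(BJ)/def2-SVP in the gas phase. With the dispersion term left out you get a -40.4 kcal/mol reaction energy in electronic energy between the separate, relaxed molecules of the two sides at B3LYP/def2-SVP//B3LYP-D3(BJ)/def2-SVP in the gas phase. Next comes a -49.2 kcal/mol reaction energy in electronic energy between the separate, relaxed molecules of the two sides at M06-2X/def2-TZVP//B3LYP-D3(BJ)/def2-SVP in the gas phase. The two single points that follow yield a -58.1 kcal/mol reaction energy in electronic energy between the separate, relaxed molecules of the two sides at PBE0-D3(BJ)/def2-SVP//B3LYP-D3(BJ)/def2-SVP in the gas phase and a -51.3 kcal/mol reaction energy in electronic energy between the separate, relaxed molecules of the two sides at PBE0-D3(BJ)/def2-TZVP//B3LYP-D3(BJ)/def2-SVP in the gas phase. The remaining level returns a -50.6 kcal/mol reaction energy in electronic energy between the separate, relaxed molecules of the two sides at ωB97X-D/def2-TZVP//B3LYP-D3(BJ)/def2-SVP in the gas phase.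

What does the dispersion term do to the barrier? Here, at B3LYP-D3(BJ)/def2-SVP, in electronic energy, the D3(BJ) dispersion term lowers the barrier, counted from the separated molecules, by 10.0 kcal/mol.

That brings you to the shifts, in the same order of levels. Going from B3LYP-D3(BJ)/def2-SVP to M06-2X/def2-TZVP//B3LYP-D3(BJ)/def2-SVP, in electronic energy in the gas phase, raises the barrier, counted from the separated molecules, by 7.1 kcal/mol. Going from B3LYP-D3(BJ)/def2-SVP to PBE0-D3(BJ)/def2-SVP//B3LYP-D3(BJ)/def2-SVP, in electronic energy in the gas phase, moves the barrier, counted from the separated molecules, by 0.5 kcal/mol, which counts as about the same. Going from B3LYP-D3(BJ)/def2-SVP to PBE0-D3(BJ)/def2-TZVP//B3LYP-D3(BJ)/def2-SVP, in electronic energy in the gas phase, raises the barrier, counted from the separated molecules, by 3.3 kcal/mol. Going from B3LYP-D3(BJ)/def2-SVP to ωB97X-D/def2-TZVP//B3LYP-D3(BJ)/def2-SVP, in electronic energy in the gas phase, raises the barrier, counted from the separated molecules, by 6.8 kcal/mol.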